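The question is how high the barrier of this step is and what that number means.

The reaction as drawn is `CCC(=O)c1ccc([C:9]#[N+:6][S-:5])cc1.Cl[C:2]#[CH:7]>>CCC(=O)c1ccc(-[c:9]2[n:6][s:5][c:2](Cl)[cH:7]2)cc1`. C9 bears the aryl ring, which has a propanoyl group in the para position, and C9 is triple-bonded to N6, which carries S5. In the other molecule C2 bears the chlorine and C7 bears the hydrogen. Two new bonds form, C9-C7 and S5-C2. The product carries a five-membered ring with one nitrogen and one sulfur. As drawn, from left to right, this step is a 1,3-dipolar cycloaddition of a nitrile sulfide to an alkyne.

The forecaster reasoned that the large sulfur end would give the dipole a small orbital gap to the alkyne. It expected the propanoyl group to lower the empty orbital of the dipole. It thought that the chlorine on C2 would polarize the triple bond and match C2 with the soft sulfur. Distortion of the dipole and bending of the alkyne should cost something, but the orbital interaction should keep the barrier low. The forecaster expected a downhill step. It reasoned that two pi bonds would turn into two sigma bonds. It thought that the nitrile sulfide would be a high-energy species and that a new aromatic ring would add stabilization.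

Barriers are counted from the separated molecules; unless something else is named they are given in electronic energy, in the gas phase, at ωB97M-V/def2-TZVP//B3LYP-D3(BJ)/def2-SVP. The calculation yields a 12.3 kcal/mol barrier in electronic energy above the separated molecules at ωB97M-V/def2-TZVP//B3LYP-D3(BJ)/def2-SVP in the gas phase. The blind forecast of 9.0 kcal/mol for the barrier in electronic energy above the separated molecules at ωB97M-V/def2-TZVP//B3LYP-D3(BJ)/def2-SVP in the gas phase lies 3.3 kcal/mol under the calculated value.

The first correction to this bare value gives a 12.5 kcal/mol barrier in electronic energy with zero-point energy above the separated molecules at ωB97M-V/def2-TZVP//B3LYP-D3(BJ)/def2-SVP in the gas phase. The enthalpy of activation is the heat content of the saddle point minus that of the separated molecules, with zero-point energy, thermal energy and the pressure-volume term included. Enthalpy comes next, with a 12.2 kcal/mol barrier in enthalpy above the separated molecules at ωB97M-V/def2-TZVP//B3LYP-D3(BJ)/def2-SVP in the gas phase. The harmonic treatment of free energy brings a 23.1 kcal/mol barrier in free energy (harmonic, 1 atm) above the separated molecules at ωB97M-V/def2-TZVP//B3LYP-D3(BJ)/def2-SVP in the gas phase. Treating the low modes after Grimme yields a 23.9 kcal/mol barrier in free energy (low modes after Grimme, 1 atm) above the separated molecules at ωB97M-V/def2-TZVP//B3LYP-D3(BJ)/def2-SVP in the gas phase. Passing to the other standard state, the harmonic treatment gives a 21.2 kcal/mol barrier in free energy (harmonic, 1 M) above the separated molecules at ωB97M-V/def2-TZVP//B3LYP-D3(BJ)/def2-SVP in the gas phase. That same standard state with the low modes after Grimme yields a 22.0 kcal/mol barrier in free energy (low modes after Grimme, 1 M) above the separated molecules at ωB97M-V/def2-TZVP//B3LYP-D3(BJ)/def2-SVP in the gas phase.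

The step ends with a reaction energy in electronic energy between the minima at the two ends of the path at ωB97M-V/def2-TZVP//B3LYP-D3(BJ)/def2-SVP in the gas phase that comes to -87.6 kcal/mol. The same step also carries a reaction energy in electronic energy between the minima at the two ends of the path at B3LYP-D3(BJ)/def2-SVP in the gas phase that comes to -79.3 kcal/mol. The two sides show a reaction energy in electronic energy between the separate, relaxed molecules of the two sides at ωB97M-V/def2-TZVP//B3LYP-D3(BJ)/def2-SVP in the gas phase that comes to -91.5 kcal/mol. The blind forecast of -72.0 kcal/mol for the reaction energy in electronic energy between the separate, relaxed molecules of the two sides at ωB97M-V/def2-TZVP//B3LYP-D3(BJ)/def2-SVP in the gas phase lies 19.5 kcal/mol over the calculated value.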